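A: Start from the groups in `O=[S:1]1(=O)[CH2:7][CH:5]=[CH:3][C@@H:4]1c1ccco1`. It is a five-membered ring holding one sulfur. S1 carries two oxygens, each drawn with a double bond, and it is bonded to two carbons of the ring. One of them, C7, is a plain methylene. The other, C4, bears a hydrogen and a furan ring, attached through the carbon next to the furan oxygen, and it is drawn as a stereocentre. Next to C7 stands C5, next to C4 stands C3, and C3 and C5 share the ring's double bond.

B: So the two carbons on sulfur differ: one has the furan, the other only hydrogens. What leaves, and what stays?

A: Sulfur leaves with its oxygens as `O=[S:1]=O`, and the four carbons remain as the diene `[CH2:7]=[CH:5]/[CH:3]=[CH:4]\c1ccco1`, with the furan ring still on C4. C7-S1 breaks and C4-S1 breaks. C5-C3 drops to a single bond. C7-C5 rises to a double bond, and C3-C4 rises to a double bond. C7 ends as the methylene terminus of the chain.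

B: Then several things are open. Where on the path does the transition state lie? How high is the barrier? Do the two bonds to sulfur go together or one after the other? And how many stages does the path have?

A: Let us walk it from the ring end to the diene end. For all that comes, energies are given in electronic energy at B3LYP-D3(BJ)/def2-SVP in the gas phase, unless something else is named, and a barrier is counted from the minimum at the reactant end of the path. As for the bonds, the charges are IAO charges and the bond orders are of Wiberg's kind, in the IAO basis.

B: What do we watch on the way out of the ring?

A: Sulfur's two ties to the carbons. On the two bonds that join S1 to the ring, 24% into the stretch of the path in which the bonds change, the electronic energy at B3LYP-D3(BJ)/def2-SVP in the gas phase stands at 10.8 kcal/mol above the minimum at the reactant end of the path; C7-S1 is 1.92 Å long (bond order 0.68), C4-S1 is 2.23 Å long (0.46).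

B: Now the top of the path. Where is the transition state, and what kind is it?

A: In the calculation, the transition state lies at 51% of the stretch of the path in which the bonds change, and judged by how far the bond changes have come, the transition state is central. The climb to it comes out as a barrier in electronic energy above the minimum at the reactant end of the path at B3LYP-D3(BJ)/def2-SVP in the gas phase that comes to 17.0 kcal/mol. Beside it stands a barrier in electronic energy above the minimum at the reactant end of the path at ωB97M-V/def2-TZVP//B3LYP-D3(BJ)/def2-SVP in the gas phase that comes to 33.1 kcal/mol.

B: Back to the two bonds to sulfur. Do they go together or one after the other?

A: On that question, C7-S1 is half changed at 55% of the stretch of the path in which the bonds change, and C4-S1 is half changed at 38% of that stretch.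

B: And the number of stages?

A: As computed, the path has a single stage.

B: What is there to see at the end of the stretch, with the diene and sulfur's fragment in view?

A: Look once more at the same two ties. On C7-S1 and C4-S1, 100% into the stretch of the path in which the bonds change, the electronic energy at B3LYP-D3(BJ)/def2-SVP in the gas phase stands at 5.3 kcal/mol above the minimum at the reactant end of the path; C7-S1 is 2.78 Å long (bond order 0.07), C4-S1 is 2.95 Å long (0.03).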